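The question is what happens, bond by bond, in `C[N+:6]([C-:9](c1c(F)c(F)c(F)c(F)c1F)[CH:1]=[CH2:5])=[CH2:7]>>C[N:6]1[C:9](c2c(F)c(F)c(F)c(F)c2F)=[CH:1][CH2:5][CH2:7]1`, and how high the barrier of this step is.

C9 bears the formal negative charge and the pentafluorophenyl ring, and it is also bonded to the vinyl group, made up of C1 and its methylene end C5. N6, next to C9, bears the formal positive charge and a methyl group, and it is double-bonded to another methylene end, C7. The bond that forms is C7-C5, between the two methylene ends, so a five-membered ring of N6, C9, C1, C5 and C7 closes.

The step drawn here, read from left to right, is a 1,5-electrocyclisation of a C-vinyl azomethine ylide.

The drawing demands three further changes: N6-C7 drops to a single bond, C1-C5 drops to a single bond, and C9-C1 rises to a double bond. How long is C7-C5 at the transition state, and how far has it come? What do the other three bonds show there? Does charge move at the methylene ends?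

By bond order is meant the Wiberg bond order in the IAO basis, by charge the IAO charge, at B3LYP-D3(BJ)/def2-SVP. The optimised saddle point, with a single imaginary frequency of 444i cm-1, has C7-C5 measuring 2.41 Å at the transition state and C7-C5 with a bond order of 0.43. The finished ring has C7-C5 measuring 1.54 Å at the product end of the path. C7-C5 has made 33% of its change in bond order at the transition state. Around the forming ring, the saddle point has C9-C1 with a bond order of 1.43, N6-C7 with a bond order of 1.30 and C1-C5 with a bond order of 1.47.

For the charges, the calculation places -0.28 e on C7 at the reactant end of the path and -0.24 e on C7 at the transition state. The partner atom shows -0.35 e on C5 at the reactant end of the path and -0.34 e on C5 at the transition state.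

Where does this point lie on the path? The transition state is early, and the path runs in one stage.

How high is the climb, and where does the step end? Energies are given in free energy (low modes after Grimme, 1 atm) at ωB97M-V/def2-TZVP//B3LYP-D3(BJ)/def2-SVP in the gas phase, unless something else is named, and a barrier is counted from the reactant at its lowest located minimum. Crossing the saddle point takes a barrier of 11.0 kcal/mol in free energy (low modes after Grimme, 1 atm) above the reactant at its lowest located minimum at ωB97M-V/def2-TZVP//B3LYP-D3(BJ)/def2-SVP in the gas phase. And the medium? Going from the gas phase to the SMD (solvation model based on density) continuum model of acetonitrile at B3LYP-D3(BJ)/def2-SVP, in electronic energy, moves the barrier, counted from the reactant at its lowest located minimum, by 0.3 kcal/mol, which counts as about the same. The end of the step lies at a reaction energy of -40.9 kcal/mol in free energy (low modes after Grimme, 1 atm) between the separate, relaxed molecules of the two sides at ωB97M-V/def2-TZVP//B3LYP-D3(BJ)/def2-SVP in the gas phase.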